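Notes to self on `[CH3:4][CH2:7][CH3:6].[H]/[N:8]=[N:9]\O>>[CH2:4]=[CH2:7].O[NH:9][NH:8][CH3:6]`. What sits where, read from the drawing. The reactants are propane, `[CH3:4][CH2:7][CH3:6]`, and a small molecule with a nitrogen-nitrogen double bond, `[H]/[N:8]=[N:9]\O`. In propane, C4 is a terminal carbon that carries H4, C7 is the middle methylene carbon, and C6 is the other terminal methyl group. In the second reactant, N8 carries a hydrogen and N9 carries a hydroxyl group. The carbons bear only hydrogens, and propane has only single bonds.

Bookkeeping of the bonds. H4-N9 forms and C6-N8 forms. C4-H4 breaks and C7-C6 breaks. C7-C4 rises to a double bond, which gives ethene, `[CH2:4]=[CH2:7]`. N9-N8 drops to a single bond, which gives `[CH3:6][NH:8][NH:9]O`. The six reacting atoms H4, C4, C7, C6, N8 and N9 make a ring of six at the saddle point. Two molecules go in and two come out.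

What would one expect from the drawing alone? The forecaster reasoned that propane has no pi system to soften the loss of its bonds. It reasoned that a strong carbon-hydrogen bond and a carbon-carbon bond would have to weaken at once, and that the only compensation would come from the two emerging bonds to nitrogen and the incipient alkene. The forecaster argued that handing a methyl group over inside a ring should cost more than handing over a hydrogen, because the methyl would be bound weakly to two centres with its umbrella inverted. It thought the hydroxyl group and the hydrogen on the nitrogens would offer no stabilising conjugation. The barrier was therefore expected to be very large. On geometry, the forecaster expected the hydrogen transfer to be the more advanced component. It reasoned that C7-C6 would be considerably stretched but would keep a greater share of its bonding, because heavy-atom bonds should persist to longer relative separations.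

Now the saddle point itself. The calculation gives lengths of 1.22 Å for H4-N9 and 2.29 Å for C6-N8 and 1.41 Å for C4-H4 and 2.40 Å for C7-C6 at the transition state. On the carbon-hydrogen distance: the forecast of 1.40 Å for C4-H4 was 0.01 Å too short, which counts as a hit. On the carbon-carbon distance: the forecast of 2.15 Å for C7-C6 was 0.25 Å too short.

Distances of different kinds of bond are awkward to set side by side, and bond orders do that job. For my own reference, the bond orders are of Wiberg's kind, in the IAO basis and the charges are IAO charges, at B3LYP-D3(BJ)/def2-SVP on the data set's geometries. For the two breaking bonds, C4-H4 has made 64% of its change in bond order at the transition state, and C7-C6 has made 60% of its change in bond order. On this pair: the blind forecast that C4-H4 would be further along than C7-C6 at the transition state does not hold: at the transition state, C4-H4 and C7-C6 are about equally far along. For the two forming bonds, H4-N9 has made 58% of its change in bond order at the transition state, and C6-N8 has made 40% of its change in bond order. Among those two, H4-N9 is further along than C6-N8 at the transition state. The methyl carbon C6 sits between two partners, and the calculation gives a bond order of 0.41 for C7-C6 at the transition state next to a bond order of 0.41 for C6-N8. The two bonds that change order inside the ring show a bond order of 1.48 for C7-C4 and a bond order of 1.54 for N9-N8. Over the whole ring, the four forming and breaking bonds have made 56% of their change in bond order on average, and this is a central transition state.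

How high does all this sit? Convention for the energies: the level is B3LYP-D3/TZVP in the gas phase and the energies are given in electronic energy, unless something else is named; a barrier is counted from the separate reactants, each as the data set optimised it on its own. The saddle point and the energies, at B3LYP-D3/TZVP, come from the RGD1 data set, which assigned the saddle point to this reaction with a trained classifier and reports no path followed from it at a DFT level; ours, on the data set's geometries, are the bond orders and charges, at B3LYP-D3(BJ)/def2-SVP. The calculation gives a barrier of 102.3 kcal/mol in electronic energy at B3LYP-D3/TZVP in the gas phase (above the separate reactants, each as the data set optimised it on its own). On the height: the blind forecast of 68.0 kcal/mol for the barrier in electronic energy at B3LYP-D3/TZVP in the gas phase (above the separate reactants, each as the data set optimised it on its own) was 34.3 kcal/mol too low. Comparing the two sides, the calculation gives a reaction energy of 25.3 kcal/mol in electronic energy at B3LYP-D3/TZVP in the gas phase (between the molecules of the two sides, each as the data set optimised it on its own). For the back reaction, ethene plus the hydrazine product, it gives a reverse barrier of 77.0 kcal/mol in electronic energy at B3LYP-D3/TZVP in the gas phase (above the separate products, each as the data set optimised it on its own).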